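The groups on the reacting atoms can be read straight from the drawing: `Clc1ccc([C:6]#[N+:5][S-:8])cc1.Cl[C:2]#[CH:3]>>Clc1ccc(-[c:6]2[n:5][s:8][c:2](Cl)[cH:3]2)cc1`. C6 carries a benzene ring with a chlorine atom para to C6. That carbon is triple-bonded to N5, which carries a formal positive charge, and N5 is joined to S8, which carries a formal negative charge. This chain of three atoms makes the first molecule a nitrile sulfide, with S8 as its sulfur end and C6 as its carbon end. The second molecule is chloroacetylene, a small alkyne: its triple bond joins C2, which carries a chlorine atom, to C3, which carries a hydrogen. When the two molecules meet, C6-C3 forms at the carbon end of the dipole and S8-C2 forms at the sulfur end. The triple bonds C6-N5 and C3-C2 become bonds of the new ring. The product holds one new five-membered ring, an isothiazole, and the formal charges are gone. In that ring S8 links N5 to C2, C6 now bears the chlorophenyl group, C2 the chlorine atom and C3 the hydrogen.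

A card (a summary in numbers, counted over reactions of one class) of this reaction's class rests on 39 reactions that we have computed ourselves; each is, as drawn, a 1,3-dipolar cycloaddition of a nitrile sulfide to an alkyne; these reactions all pair a nitrile sulfide with a terminal alkyne; for each the path counted is the one that bonds the substituted carbon of the alkyne to the sulfur end of the dipole. The card's members are told apart by the group on the nitrile sulfide's carbon and the group on the triple bond; no other drawn feature differs among them. All energies here are electronic, at ωB97M-V/def2-TZVP//B3LYP-D3(BJ)/def2-SVP in the gas phase, and a barrier is measured from the separated molecules. Half of the card's barriers lie under 11.0 kcal/mol, half over it; the middle eight tenths reach from 9.1 kcal/mol to 11.8 kcal/mol. On its own members, one left out at a time, the card's estimate errs by 1.0 kcal/mol on the mean and stays within two kcal/mol for 90% of them. The other members' median gives this reaction 11.0 kcal/mol. For this reaction the calculation gives a barrier of 12.3 kcal/mol. The range of eight in ten of the card's barriers has this one over its upper end. At 1.3 kcal/mol too low, the estimate's miss is larger than the card's mean error of 1.0 kcal/mol. At the saddle point, for C6-C3 eight of ten of the card's reactions have 2.22 Å to 2.34 Å, the card estimates 2.25 Å, and the calculation gives 2.32 Å; for S8-C2 eight of ten of the card's reactions have 2.74 Å to 3.02 Å, the card estimates 2.88 Å, and the calculation gives 2.77 Å.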